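`c1ccc(/[CH:1]=[CH:9]/[CH:7]=[CH:6]\[CH:3]=[CH:2]/[CH3:10])cc1>>c1ccc([CH2:1]/[CH:9]=[CH:7]\[CH:6]=[CH:3]/[CH:2]=[CH2:10])cc1`

`C/[CH:1]=[CH:9]/[CH:7]=[CH:6]\[CH:3]=[CH:2]/[CH3:10]>>C[CH2:1]/[CH:9]=[CH:7]\[CH:6]=[CH:3]/[CH:2]=[CH2:10]`

Each of the two reactions drawn here, read from left to right, is a [1,7]-sigmatropic hydrogen shift.

Same in both: an open chain of seven carbons, running C10, C2, C3, C6, C7, C9, C1, with three conjugated double bonds drawn at C2-C3, C6-C7 and C9-C1. C10 is a methyl end with three hydrogens, one of them H10. C2, C3, C6, C7 and C9 each carry one hydrogen and nothing else. The H10-C10 bond breaks and the H10-C1 bond forms, which takes one hydrogen from one end of the chain to the other. In the same step C2-C3, C6-C7 and C9-C1 each drop to a single bond, and C10-C2, C3-C6 and C7-C9 each rise to a double bond. No ring forms or opens on the chain. One group differs, and it sits directly on C1, the atom that takes up H10: a phenyl ring in the phenyl member, a methyl group in the methyl member. Both products are trienes with C10 as a terminal methylene. In the phenyl member's product, C1 is a methylene link between the ring and the triene. In the methyl member's product, C1 and its methyl make an ethyl group on the triene.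

No lower barrier is named where the two lie within 1.0 kcal/mol; the zero of both barriers is the reactant at its lowest located minimum; the geometries come from B3LYP-D3(BJ)/def2-SVP for both kinds of energy, the harmonic frequencies from the same level; the numbers compared are barriers at B3LYP-D3(BJ)/def2-SVP in the gas phase; 298.15 K and 1 atm, ideal gas, are the conditions of the free energies. The barriers in electronic energy are 25.9 kcal/mol for the phenyl member and 24.5 kcal/mol for the methyl member; the gap is 1.4 kcal/mol, and the lower barrier is the methyl member's. In free energy the barrier is 25.6 kcal/mol for the phenyl member and 24.2 kcal/mol for the methyl member: the methyl member has the lower barrier, by 1.4 kcal/mol. The phenyl member's barrier moves by -0.3 kcal/mol from electronic energy to free energy, the methyl member's by -0.3 kcal/mol; the gap, the methyl member's barrier less the phenyl member's, stays at -1.4 kcal/mol: unchanged to the tenth. Taking the counted pairs of the class together, 169 pairs of 71 reactions, by size, the median move is 0.7 kcal/mol for a barrier and 0.3 kcal/mol for a gap, and eight gaps of ten move by 0.7 kcal/mol or less; of the 106 pairs whose gap is called in electronic energy, the order in free energy is the same in 83, the reverse in none and too close to call in 23; this pair is one of those counted. If a further pair of this class is in question, the gap in free energy is usually found within 0.7 kcal/mol of the gap in electronic energy; the barriers themselves move at least twice as far: 0.7 kcal/mol in the median against 0.3 kcal/mol; what is counted is what the change of the kind of energy does to a pair's gap, not the error of the harmonic treatment. Here the gap moves by 0.0 kcal/mol, which is within the allowance of 0.7 kcal/mol; the methyl member has the lower barrier in electronic energy and in free energy alike: the order holds.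

How often such an estimate holds was counted on some computed cases of the class; for further cases it may hold less often.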